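`O=[C:8]1[CH2:4]/[C:2](=C\Cc2ccccc2)[O:1]1`

What has to happen to the bonds C4-C2, C8-O1, C4-C8 and O1-C2 when the step `O=[C:8]1[CH2:4]/[C:2](=C\Cc2ccccc2)[O:1]1>>O=[C:8]=[CH2:4].C(Cc1ccccc1)=[C:2]=[O:1]` is read from left to right? The step drawn here, read from left to right, is a [2+2] cycloreversion of a 4-alkylidene beta-lactone to two ketenes. The reactant `O=[C:8]1[CH2:4]/[C:2](=C\Cc2ccccc2)[O:1]1` is a four-membered lactone whose ring runs through C8, C4, C2 and O1: three carbons and one oxygen. C8 is the carbonyl carbon of the lactone; it carries a doubly bonded oxygen outside the ring and is bonded to O1 and C4. C4 is a methylene group with two hydrogens, bonded to C8 and C2. C2 is the ring atom that bears the alkylidene group: it is bonded to O1 and C4 and joined by a double bond to a carbon outside the ring. That alkene carbon has one hydrogen and a benzyl group, a methylene linked to a phenyl ring. O1 links the carbonyl carbon C8 to the alkene carbon C2. Two bonds break, C4-C2 and C8-O1, and they are opposite edges of the ring. No bond forms between atoms that are unbound in the reactant. C4-C8 rises to a double bond, and O1-C2 rises to a double bond. The products are the two ketenes: `[CH2:4]=[C:8]=O`, in which C8 bears two double bonds, to its oxygen and to C4, and C4 keeps its two hydrogens; and `[O:1]=[C:2]=CCc1ccccc1`, in which C2 bears two double bonds, to O1 and to the alkene carbon, which keeps its hydrogen and its benzyl group. Counted from the reactant at its lowest located minimum; in this class one molecule passes through the saddle point; all at B3LYP-D3(BJ)/def2-SVP in the gas phase, the geometries and harmonic frequencies too. Vibrations keep half a quantum each even at absolute zero: the zero-point energy; its change on the way to the saddle point goes into the barrier. A correction of -2.9 kcal/mol leads from 48.9 kcal/mol in electronic energy to 46.0 kcal/mol with zero-point energy. Over 55 counted reactions of the class: a median of -2.8 kcal/mol, -3.1 kcal/mol to -2.6 kcal/mol for four in five. Taking 2.8 kcal/mol off the electronic barrier of each of these reactions gave the one with zero-point energy to within 0.3 kcal/mol in at least four cases in five: the margin to keep. For this reaction the median correction gives 46.1 kcal/mol, the computed barrier 46.0 kcal/mol: a gap of 0.1 kcal/mol, inside the margin.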